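In `C1CC1[C:5]#[N+:7][CH2-:9].c1coc([C:8]#[N:4])n1>>c1coc([C:8]2=[N:4][CH2:9][N:7]=[C:5]2C2CC2)n1`, a cyclopropyl ring sits on C5, while C8 is attached to the oxazole ring at the carbon between ring oxygen and ring nitrogen. C9 carries only two hydrogens and the formal negative charge, and N7, between C5 and C9, carries the formal positive charge. As drawn, from left to right, this step is a 1,3-dipolar cycloaddition of a nitrile ylide to a cyano group. Partner A is `[CH2-:9][N+:7]#[C:5]C1CC1`, which bears C5, N7 and C9, and partner B is `[N:4]#[C:8]c1ncco1`, which bears N4 and C8. C5 and C9 are thus the two ends of partner A, and C8 and N4 are the two atoms of the cyano group of partner B. As drawn, C5-C8 and C9-N4 are the new bonds, and C8-N4 in partner B and C5-N7 in partner A each go from a triple bond to a double bond in the product. The product holds a new five-membered ring.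

Several questions are open. How far has each new bond come at the saddle point? Which partner gives electrons? What does it cost to bring each partner into shape? How high is the barrier, and where does the step end?

The bond orders are of Wiberg's kind, in the IAO basis and the charges are IAO charges, at B3LYP-D3(BJ)/def2-SVP. The optimised saddle point has lengths of 2.27 Å for C5-C8 and 2.61 Å for C9-N4 at the transition state. Its forming bonds show C5-C8 with a bond order of 0.25 and C9-N4 with a bond order of 0.16. The bonds already present in the partners show C8-N4 with a bond order of 2.58 and C9-N7 with a bond order of 1.58. On average the two forming bonds stand at 19% of their change in bond order, and the saddle point is early.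

Now the flow of charge. Partner A has given up 0.22 e of charge at the transition state and partner B has taken up 0.22 e of charge at the transition state. In partner A, the methylene end has a charge of -0.29 e on C9 at the reactant end of the path, then a charge of -0.19 e on C9 at the transition state. In partner B, the cyano nitrogen has a charge of -0.20 e on N4 at the reactant end of the path, then a charge of -0.28 e on N4 at the transition state. Among the frontier orbitals, the gap from the HOMO of partner A to the LUMO of partner B at B3LYP-D3(BJ)/def2-SVP, 3.3 eV, is smaller than the gap from the HOMO of partner B to the LUMO of partner A at B3LYP-D3(BJ)/def2-SVP, 7.5 eV.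

Energies come next. Here the level is ωB97M-V/def2-TZVP//B3LYP-D3(BJ)/def2-SVP in the gas phase, energies are told in enthalpy and a barrier is measured from the complex of the two partners, save where something else is named. What does bending each partner into its saddle-point shape cost? The electronic distortion energy of partner A at B3LYP-D3(BJ)/def2-SVP in the gas phase, 7.5 kcal/mol, and that of partner B, 8.4 kcal/mol, are about the same. Against this cost stands an electronic interaction energy of -16.8 kcal/mol between the two distorted partners at the transition state at B3LYP-D3(BJ)/def2-SVP in the gas phase.

How high, then, is the climb? The calculation gives a barrier of 6.9 kcal/mol at ωB97M-V/def2-TZVP//B3LYP-D3(BJ)/def2-SVP in the gas phase, in enthalpy, above the complex of the two partners. The step ends with a -63.9 kcal/mol reaction energy at ωB97M-V/def2-TZVP//B3LYP-D3(BJ)/def2-SVP in the gas phase, in enthalpy, between the minima at the two ends of the path.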